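The groups on the reacting atoms can be read straight from the drawing of `C/[N+:2]([CH2-:9])=[CH:4]\c1ccc(F)cc1.C[C:3]#[CH:8]>>C[N:2]1[CH2:9][CH:8]=[C:3](C)[C@H:4]1c1ccc(F)cc1`. C4 carries a fluorophenyl group and one hydrogen, C9 is an unsubstituted methylene end, and N2 between them bears a methyl group. On the other side, C3 carries a methyl group and C8 one hydrogen.

The step drawn here, read from left to right, is a 1,3-dipolar cycloaddition of an azomethine ylide to an alkyne.

Partner A is `[CH2-:9]/[N+:2](C)=[CH:4]/c1ccc(F)cc1`, which bears N2, C4 and C9, and partner B is `[CH:8]#[C:3]C`, which bears C3 and C8. Two bonds form, C4-C3 and C9-C8. C4-N2 drops to a single bond. C3-C8, drawn triple in partner B, stands double in the product. The product is a five-membered ring with one nitrogen.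

What could be foreseen from these structures alone? The forecaster reasoned that partner A would be an electron-rich dipole with a high-lying orbital, and that the electronic barrier should stay moderate. The forecaster argued that joining two molecules would add an entropic cost to the free-energy barrier. The two ends of the dipole were expected to differ sharply. The C9-C8 pairing would join the two atoms bearing only hydrogen, and it would use the end of partner B with the larger acceptor coefficient. The forecaster thought that the fluorophenyl and methyl groups would hold back C4-C3. It expected C4-C3 to be the longer bond at the transition state, and it expected C9-C8 to be the shorter one and to have advanced further in bond order.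

How does the optimised saddle point look? The two new contacts stand with C4-C3 at 2.56 Å and C9-C8 at 2.39 Å at the transition state. The forecast of 2.45 Å for C4-C3 is 0.11 Å shorter than the calculated value and counts as a hit. For the methylene end, the forecast of 2.20 Å for C9-C8 is 0.19 Å shorter than the calculated value. The geometry has a single imaginary frequency of 329i cm-1, and the path runs in one stage.

How far has each bond come at this point? The bond orders are of Wiberg's kind, in the IAO basis and the charges are IAO charges, at B3LYP-D3(BJ)/def2-SVP. The calculation assigns a C4-C3 bond order of 0.18 at the transition state and a C9-C8 bond order of 0.25. Expressed as progress, C4-C3 has made 17% of its change in bond order, and C9-C8 has made 23% of its change in bond order. The blind forecast that C9-C8 would be further along than C4-C3 at the transition state has the numbers leaning in its favour: they put C9-C8 ahead, though not by enough on every measure for a firm call. Within the partners, the optimised structure has a C4-N2 bond order of 1.28 at the transition state and a C3-C8 bond order of 2.62. Locating the point on the path, on average the two forming bonds stand at 20% of their change in bond order, and the transition state is early.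

Which partner gives up charge on the way there? Partner A has given up 0.10 e of charge at the transition state, and partner B has taken up 0.10 e of charge at the transition state.

The energies remain. For these, here the level is ωB97M-V/def2-TZVP//B3LYP-D3(BJ)/def2-SVP in the gas phase, energies are told in free energy (harmonic, 1 M) and a barrier is measured from the separated molecules, save where something else is named. To reach the saddle-point geometry both partners must bend, and the electronic distortion energy of partner B at B3LYP-D3(BJ)/def2-SVP in the gas phase, 6.6 kcal/mol, is larger than that of partner A, 5.1 kcal/mol. Opposite this stands an electronic interaction energy of -13.3 kcal/mol between the two distorted partners at the transition state at B3LYP-D3(BJ)/def2-SVP in the gas phase.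

How high is the climb? The step has a barrier that comes to 11.6 kcal/mol above the separated molecules, in free energy (harmonic, 1 M) at ωB97M-V/def2-TZVP//B3LYP-D3(BJ)/def2-SVP in the gas phase. The blind forecast of 22.0 kcal/mol for the barrier in free energy (harmonic, 1 M) above the separated molecules at ωB97M-V/def2-TZVP//B3LYP-D3(BJ)/def2-SVP in the gas phase lies 10.4 kcal/mol over the calculated value.

Where does the step end? The five-membered ring lies at a reaction energy that comes to -74.1 kcal/mol between the separate, relaxed molecules of the two sides, in free energy (harmonic, 1 M) at ωB97M-V/def2-TZVP//B3LYP-D3(BJ)/def2-SVP in the gas phase.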